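`C[C:1]([CH:3]=[CH2:2])=[CH2:8].CN(C)C(=O)[CH:5]=[CH2:4]`

The ring in which the bonds change has six atoms, C2, C3, C1, C8, C4 and C5, and the reaction as drawn is `C[C:1]([CH:3]=[CH2:2])=[CH2:8].CN(C)C(=O)[CH:5]=[CH2:4]>>CN(C)C(=O)[C@H:5]1[CH2:2][CH:3]=[C:1](C)[CH2:8][CH2:4]1`. As drawn, from left to right, this step is a Diels-Alder reaction. On the left stand two molecules. The diene `[CH2:2]=[CH:3][C:1](=[CH2:8])C` is isoprene, its chain running C2, C3, C1, C8 with a methylene carbon at each end, C2 and C8, and a methyl group on C1. The dienophile `[CH2:4]=[CH:5]C(=O)N(C)C` is the dimethylamide of acrylic acid: C4 is a methylene carbon, and C5 carries the dimethylamide group through its carbonyl carbon. On the right stands a single molecule, the cyclohexene `C[C:1]1=[CH:3][CH2:2][C@H:5](C(=O)N(C)C)[CH2:4][CH2:8]1`. Two bonds form: C2-C5 and C8-C4. They link the methylene end next to C3 to the amide-bearing carbon, and the methylene end next to C1 to the methylene carbon of the dienophile. C2-C3 drops to a single bond, C1-C8 drops to a single bond, and C5-C4 drops to a single bond. C3-C1, single in the diene, rises to a double bond, the one double bond of the ring. C1 and C5, the two substituted ring atoms, stand across the ring from each other, and C5 is drawn as a stereocentre of one defined configuration. Both reaction energies are taken between the separate, relaxed molecules of the two sides, the reactant side's energy being taken off the product side's; energies, geometries and harmonic frequencies alike come from B3LYP-D3(BJ)/def2-SVP, gas phase; throughout this class two molecules become one; 298.15 K, every species an ideal gas at 1 atm. The electronic reaction energy of this step, -47.3 kcal/mol, becomes -28.0 kcal/mol in free energy: the correction amounts to +19.3 kcal/mol. +15.3 kcal/mol is the entropy term by itself: two freely moving molecules have become one, which trades translation and rotation for vibration; zero-point energy and thermal enthalpy make up the other +4.0 kcal/mol of the correction. Whatever the class, over 22,021 computed steps in which two molecules become one, the largest with 28 non-hydrogen atoms, the middle one of the corrections is +18.1 kcal/mol; four in five stay between +16.1 kcal/mol and +19.7 kcal/mol; for a step whose class is not counted, that gives: electronic reaction energy plus 18.1 kcal/mol, margin 2.0 kcal/mol. That count is mostly of cycloadditions, though, and a whole class of any kind can lie outside its margin, often at about 15 kcal/mol. The 4,078 steps counted for this class have their median correction at +18.9 kcal/mol, and four in five of the corrections lie between +17.3 kcal/mol and +19.7 kcal/mol; this step lies inside that range. The finer rule puts the reaction energy in free energy of a further step of the class at its electronic reaction energy plus 18.9 kcal/mol, margin 1.6 kcal/mol, that range's farthest reach from its median; both margins are on the correction between the two kinds of energy, neither on the level's own error. On this step the coarser rule gives -29.2 kcal/mol against -28.0 kcal/mol computed: 1.2 kcal/mol apart, inside the coarser rule's margin of 2.0 kcal/mol. With the class known, -47.3 kcal/mol plus 18.9 kcal/mol comes to -28.4 kcal/mol, which leaves 0.4 kcal/mol to the computed -28.0 kcal/mol, inside the class's margin of 1.6 kcal/mol; of the two the class's rule lands nearer.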